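`CCC/[C:6](C)=[S+:9]/[O-:8].FC(F)[C:4]#[CH:7]>>CCC[C@@:6]1(C)[S:9][O:8][C:4](C(F)F)=[CH:7]1`

`C/[C:6](C1OCCO1)=[S+:9]\[O-:8].FC(F)[C:4]#[CH:7]>>C[C@@:6]1(C2OCCO2)[S:9][O:8][C:4](C(F)F)=[CH:7]1`

The two reactions drawn here belong to one class: read from left to right, each is a 1,3-dipolar cycloaddition of a sulfine (a thiocarbonyl oxide) to an alkyne.

Both reactions share the alkyne, whose triple bond C7-C4 joins a terminal carbon, C7, bearing one hydrogen, to C4, which carries a difluoromethyl group. They also share the sulfine core: C6 is doubly bonded to S9, S9 is bonded to O8, S9 carries a formal positive charge and O8 a formal negative one, and a methyl group stands on C6. Two bonds form in each reaction: C6-C7 and O8-C4. No bond is drawn as broken. C6-S9 drops to a single bond, and C7-C4 is drawn as a double bond in the product. The one group that is changed stands on C6, a reacting atom that gains a bond. In the propyl member it is an unbranched chain of three carbons; in the 1,3-dioxolan-2-yl member it is a saturated ring of five atoms, two of them oxygen, attached to C6 through the carbon between those oxygens. Each product is a ring of five atoms, running C6, S9, O8, C4, C7, with no formal charges. In it C6 carries the methyl group and the changed group, and C4 keeps the difluoromethyl group.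

A gap is called only where it is larger than 1.0 kcal/mol; for either member a barrier is the height above the separated molecules; all barriers here are electronic energies in the gas phase; each structure is the one optimised at B3LYP-D3(BJ)/def2-SVP, whatever the level of its energy. For the propyl member the barrier at B3LYP-D3(BJ)/def2-SVP is 12.2 kcal/mol, for the 1,3-dioxolan-2-yl member it is 10.0 kcal/mol; between the two lies a gap of 2.2 kcal/mol, the 1,3-dioxolan-2-yl member being the lower. At B3LYP-D3(BJ)/def2-TZVP one finds a barrier of 20.1 kcal/mol for the propyl member and of 18.7 kcal/mol for the 1,3-dioxolan-2-yl member: the two lie 1.4 kcal/mol apart, and the 1,3-dioxolan-2-yl member has the lower barrier. From B3LYP-D3(BJ)/def2-SVP to B3LYP-D3(BJ)/def2-TZVP the propyl member's barrier moves by +7.9 kcal/mol and the 1,3-dioxolan-2-yl member's by +8.7 kcal/mol; the 1,3-dioxolan-2-yl member's barrier less the propyl member's makes a gap of -2.2 kcal/mol before the change and of -1.4 kcal/mol after, a move of 0.8 kcal/mol. With 562 pairs of 457 reactions of this class counted, a barrier's move has a median size of 8.1 kcal/mol, a gap's move one of 0.6 kcal/mol, and eight of ten gaps move by no more than 1.0 kcal/mol; counted over the 276 pairs whose gap is called at B3LYP-D3(BJ)/def2-SVP: the same order at B3LYP-D3(BJ)/def2-TZVP in 217, the other order in none, too close to call in 59; the count takes in this pair too. Where a further pair of the class comes in, take the gap at B3LYP-D3(BJ)/def2-SVP as the estimate of the gap at B3LYP-D3(BJ)/def2-TZVP, usually to within 1.0 kcal/mol; against a gap's 0.6 kcal/mol, a barrier's own median move is 8.1 kcal/mol: twice as much or more; none of these numbers says how accurate either level is. Worked on this pair: a move of 0.8 kcal/mol, within the allowance of 1.0 kcal/mol; the 1,3-dioxolan-2-yl member has the lower barrier at B3LYP-D3(BJ)/def2-SVP and at B3LYP-D3(BJ)/def2-TZVP alike: the order holds.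

How often such an estimate holds was counted on some computed cases of the class; for further cases it may hold less often.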